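`[RhH2+:1]<-1<-2(<-[P:3](C)(c3c([P:6]1(C)C)cccc3)C)(<-[OH]C)<-[CH2:4]=[CH:5]2CN(C1NCCN=1)c1c(cccc1Br)Br`

Beside Rh1 sit H1 and a second hydrogen, the side-on alkene C4 and C5, and a chelate ring closed through P3 and P6. From C5 a methylene leads to a nitrogen that carries a dibromophenyl ring and an imidazoline ring. We put the step on the board: `[RhH2+:1]<-1<-2(<-[P:3](C)(c3c([P:6]1(C)C)cccc3)C)(<-[OH]C)<-[CH2:4]=[CH:5]2CN(C1NCCN=1)c1c(cccc1Br)Br>>[RhH+:1]<-1([C@@H:5]([CH3:4])CN(C2=NCCN2)c2c(Br)cccc2Br)(<-[P:3](C)(c2c([P:6]1(C)C)cccc2)C)<-[OH]C`. What happens here is a hydride shift from a cationic rhodium dihydride to the end carbon of a bound alkene. The ligands on Rh1 at the start include bis(dimethylphosphino)benzene and methanol. At the start the alkene is already lined up with the bond from Rh1 to H1. The neural network potential OrbMol v2 provided both energies and geometries. The whole carries one positive charge overall, and the counterion was left out. One arrangement of the ligands was computed. The remaining steps of the cycle were left out.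

Working blind, with the structures, the kind of step and a remark on the starting form but no number, the forecaster took the metal for an electron-poor cation held by a compact, strongly donating chelate, with methanol lending only weak support. The forecaster reasoned that little reorganisation was needed and that H1 only had to slide a short way from Rh1 to C4, which pointed to a low barrier, raised only slightly by the side arm on C5. The forecaster then judged the trade of a side-on alkene and a metal-hydrogen bond for a carbon-hydrogen bond and a metal-carbon bond to be favourable, though the opened coordination site carried a cost. An agostic contact or a touch from the side arm was thought to recover part of that loss, leaving the step moderately downhill. A downhill step suggested an early saddle to the forecaster, with the metal-hydrogen bond stretched only a little and H1 still firmly on the metal.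

We turn now to what the calculation gives. OrbMol v2 imitates ωB97M-V/def2-TZVPD, and a small network trained at this level on like steps corrected its electronic energies. Electronic energies hold no zero-point energy, and a hydrogen moves in this step. Barriers start from the first minimum, in gas-phase electronic energy. We find a saddle point 3.8 kcal/mol above the start. One initial conformer underlies the barrier. For the barrier the guess was 6.0 kcal/mol, 2.2 kcal/mol too high. The end lies 1.5 kcal/mol below the start. The forecast of -9.0 kcal/mol for end minus start came out 7.5 kcal/mol too low. The profile also holds a return barrier of 5.3 kcal/mol.

Next we follow the atoms that move. C4-H1 forms while Rh1-H1 and Rh1-C4 turn into an agostic contact. Though it is not drawn, at the end H1 and C4 are still held by Rh1, an agostic contact. C4-H1 is 1.19 Å at the end. The saddle-point length of C4-H1 is left out, as the method fixes it less well. Rh1-C4 stands at 2.24 Å at the saddle, against 2.25 Å at the start and 2.32 Å at the end. Rh1-C5 runs from 2.15 Å in the transition structure to 2.06 Å at the end. C5-C4 goes from 1.38 Å through 1.42 Å at the transition state to 1.49 Å. The chelate takes part as well. At the saddle point Rh1-P3 is 2.30 Å; it is 2.34 Å at the start and 2.22 Å at the end. Rh1-P6 reads 2.30 Å in the transition structure, against 2.26 Å at the start and 2.35 Å at the end. We end on the bond the forecast committed to. Rh1-H1 goes from 1.58 Å through 1.62 Å at the saddle point to 1.85 Å. The guess of 1.68 Å for Rh1-H1 in the transition state was 0.06 Å too long.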